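`CC[C:1]([CH:8]=[CH2:2])=[CH2:3].NC(=O)[CH:6]=[CH2:7]`

I start with the ring in which the bonds change. At the saddle point the reacting atoms form a ring of six atoms: C1, C8, C2, C6, C7, C3. I trace it once around to be sure. C1 is joined to C8, C8 to C2, C2 meets C6, C6 is joined to C7, C7 meets C3, and C3 is joined to C1. Good, the ring closes.

Now the two molecules. The diene is `CC[C:1]([CH:8]=[CH2:2])=[CH2:3]`. It carries an ethyl group on C1. Its ends are the methylene carbons C2 and C3. The partner is `NC(=O)[CH:6]=[CH2:7]`, with the amide group on C6 and a methylene end at C7.

What must happen? Two bonds form. C2-C6 forms. C3-C7 forms. Inside the diene, C2-C8 drops to a single bond and C1-C3 drops to a single bond. Between them, C8-C1 rises to a double bond. In the partner, C6-C7 drops to a single bond. That gives `CC[C:1]1=[CH:8][CH2:2][C@H:6](C(N)=O)[CH2:7][CH2:3]1`, a ring of six carbons with the ethyl group on C1 and the amide group on C6. The diene is s-cis at the saddle point, and the approach is exo.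

I have the step. Now I need an energy, and I fix the convention: the level is B3LYP-D3(BJ)/def2-SVP in the gas phase and the energies are given in electronic energy, unless something else is named; a barrier is counted from the separated molecules. The saddle point and the minima on both sides were optimised there; every other level is a single point on those geometries.

How high is the barrier at the geometry's own level? The calculation finds a 10.7 kcal/mol barrier in electronic energy above the separated molecules at B3LYP-D3(BJ)/def2-SVP in the gas phase. What does the whole step release? I get a -47.9 kcal/mol reaction energy in electronic energy between the separate, relaxed molecules of the two sides at B3LYP-D3(BJ)/def2-SVP in the gas phase.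

How far does the barrier differ from level to level? I take the names in order. I begin with the same family of names and a change of basis set. On those geometries I obtain a 13.9 kcal/mol barrier in electronic energy above the separated molecules at B3LYP-D3(BJ)/def2-TZVP//B3LYP-D3(BJ)/def2-SVP in the gas phase. As for the shift, set against B3LYP-D3(BJ)/def2-SVP, B3LYP-D3(BJ)/def2-TZVP//B3LYP-D3(BJ)/def2-SVP raises the barrier, counted from the separated molecules, by 3.3 kcal/mol, both in electronic energy in the gas phase. The reaction energy here is a -40.0 kcal/mol reaction energy in electronic energy between the separate, relaxed molecules of the two sides at B3LYP-D3(BJ)/def2-TZVP//B3LYP-D3(BJ)/def2-SVP in the gas phase.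

Next name. I note an 18.3 kcal/mol barrier in electronic energy above the separated molecules at B3LYP/6-31G(d)//B3LYP-D3(BJ)/def2-SVP in the gas phase. Here, set against B3LYP-D3(BJ)/def2-SVP, B3LYP/6-31G(d)//B3LYP-D3(BJ)/def2-SVP raises the barrier, counted from the separated molecules, by 7.7 kcal/mol, both in electronic energy in the gas phase.

Next name. The computed value is an 11.1 kcal/mol barrier in electronic energy above the separated molecules at PBE0-D3(BJ)/def2-TZVP//B3LYP-D3(BJ)/def2-SVP in the gas phase. For this one, set against B3LYP-D3(BJ)/def2-SVP, PBE0-D3(BJ)/def2-TZVP//B3LYP-D3(BJ)/def2-SVP moves the barrier, counted from the separated molecules, by 0.4 kcal/mol, which counts as about the same, both in electronic energy in the gas phase.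

Next name. I write down a 16.5 kcal/mol barrier in electronic energy above the separated molecules at M06-2X/def2-TZVP//B3LYP-D3(BJ)/def2-SVP in the gas phase. In this case, set against B3LYP-D3(BJ)/def2-SVP, M06-2X/def2-TZVP//B3LYP-D3(BJ)/def2-SVP raises the barrier, counted from the separated molecules, by 5.8 kcal/mol, both in electronic energy in the gas phase.

One name is left. It comes out as a 16.6 kcal/mol barrier in electronic energy above the separated molecules at ωB97X-D/6-311+G(d,p)//B3LYP-D3(BJ)/def2-SVP in the gas phase. To close the round, set against B3LYP-D3(BJ)/def2-SVP, ωB97X-D/6-311+G(d,p)//B3LYP-D3(BJ)/def2-SVP raises the barrier, counted from the separated molecules, by 5.9 kcal/mol, both in electronic energy in the gas phase.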